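What happens at the atoms when this nitrile oxide meets this acetyl-bearing quinone, and what can a calculation say about the step?

Start from the drawing: `C[C:3]#[N+:4][O-:6].CC(=O)[C:5]1=[CH:8]C(=O)C=CC1=O>>CC(=O)[C@:5]12C(=O)C=CC(=O)[C@H:8]1[C:3](C)=[N:4][O:6]2`. On the left, C3 carries a methyl group and is triply bonded to N4, which bears a formal positive charge, and O6 on N4 bears a formal negative charge. The partner is a six-membered ring with two ring carbonyl groups and the double bond C8-C5 between them. C5 carries the acetyl group and is joined to one ring carbonyl carbon; C8 carries a hydrogen and is joined to the other ring carbonyl carbon.

As drawn, from left to right, this step is a 1,3-dipolar cycloaddition of a nitrile oxide to an alkene.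

Two bonds are new on the right: C3-C8 joins the carbon of the nitrile oxide to the ring carbon with the hydrogen, and O6-C5 joins the oxygen to the ring carbon with the acetyl group. The drawing shows no bond lost outright. C8-C5 drops to a single bond, and C3-N4, triple on the left, stands as a double bond on the right. The formal charges on N4 and O6 are absent from the product, which is one molecule of two fused rings: a five-membered ring of C3, N4, O6, C5 and C8 shares C8-C5 with the six-membered ring. In the product, C5 bears O6, the acetyl group, a ring carbonyl carbon and C8, and it has no hydrogen. C8 bears C3, C5, a ring carbonyl carbon and its hydrogen, and both of these ring-fusion carbons are drawn with a defined configuration.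

A reaction energy is the difference between the separate, relaxed molecules of the two sides; all energies are electronic energies in the gas phase; one set of geometries, optimised at B3LYP-D3(BJ)/def2-SVP, serves both levels. From B3LYP/def2-SVP to B3LYP-D3(BJ)/def2-SVP this step's reaction energy goes from -29.6 kcal/mol to -37.7 kcal/mol; that is a shift of -8.1 kcal/mol. For this class (1,539 counted steps), the same change of level shifts the reaction energy by -7.3 kcal/mol in the median, by -8.8 kcal/mol to -5.9 kcal/mol in eight of ten; among those counted, this step lies inside that span. On a further step of the class, the reaction energy at B3LYP-D3(BJ)/def2-SVP is estimated as the one at B3LYP/def2-SVP less 7.3 kcal/mol, usually to within 1.5 kcal/mol, that span's farthest reach from its median; the margin tells how well the one level can stand in for the other in this class, not how accurate either is. Worked on this step, -29.6 kcal/mol less 7.3 kcal/mol makes -36.9 kcal/mol, where B3LYP-D3(BJ)/def2-SVP gives -37.7 kcal/mol, 0.8 kcal/mol away, inside the margin.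

How often such an estimate holds was counted on some computed cases of the class; for further cases it may hold less often.

This step's reaction energy is better taken from ωB97M-V/def2-TZVP, which on the same geometries gives -45.4 kcal/mol.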